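How high is the barrier of this step, and what does that word mean when one saddle point can be quoted as several numbers?

Start with what is drawn: `C[N:5]([C:3](c1cccc(Cl)c1)=[O:6])[SiH:7](C)C>>C/[N:5]=[C:3](\c1cccc(Cl)c1)[O:6][SiH:7](C)C`. N5 carries a methyl group and is bonded to C3 and to Si7. Si7 carries a hydrogen and two methyl groups. C3 holds O6 and a ring with chlorine at its meta position. The step drawn here, read from left to right, is a 1,3-shift of a silyl group from nitrogen to oxygen. Si7-O6 forms and Si7-N5 breaks, while N5-C3 rises to a double bond and C3-O6 drops to a single bond.

Before any numbers, ask what one would expect from the structures. The forecaster pictured silicon bridging N5 and O6 at the saddle point. It reasoned that silicon would tolerate this well because its valence shell would expand easily. It thought that the amide skeleton would hold N5 and O6 close together. It expected the hydrogen and the two methyl groups to leave silicon open enough to reach that geometry. For the energy of the whole step, the forecaster reasoned that the new silicon-oxygen bond would be stronger than the silicon-nitrogen bond being lost. It argued that the reactant would keep the lone pair of N5 delocalised into the carbonyl. It concluded that the product would lie slightly above the reactant.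

Now to the calculation. Energies are given in electronic energy at ωB97M-V/def2-TZVP//B3LYP-D3(BJ)/def2-SVP in the gas phase, unless something else is named, and a barrier is counted from the reactant at its lowest located minimum. The saddle point stands at a 12.9 kcal/mol barrier in electronic energy above the reactant at its lowest located minimum at ωB97M-V/def2-TZVP//B3LYP-D3(BJ)/def2-SVP in the gas phase. On the height of this climb, the blind forecast of 23.0 kcal/mol for the barrier in electronic energy above the reactant at its lowest located minimum at ωB97M-V/def2-TZVP//B3LYP-D3(BJ)/def2-SVP in the gas phase lies 10.1 kcal/mol over the calculated value.

That bare electronic figure is only the first kind of energy. Zero-point energy is the vibrational energy that a molecule keeps even at absolute zero. With that term included, the calculation has a 12.4 kcal/mol barrier in electronic energy with zero-point energy above the reactant at its lowest located minimum at ωB97M-V/def2-TZVP//B3LYP-D3(BJ)/def2-SVP in the gas phase. Enthalpy comes next, as a 12.0 kcal/mol barrier in enthalpy above the reactant at its lowest located minimum at ωB97M-V/def2-TZVP//B3LYP-D3(BJ)/def2-SVP in the gas phase. The step then shows a 13.0 kcal/mol barrier in free energy (harmonic, 1 atm) above the reactant at its lowest located minimum at ωB97M-V/def2-TZVP//B3LYP-D3(BJ)/def2-SVP in the gas phase. A change of standard state gives a 13.0 kcal/mol barrier in free energy (harmonic, 1 M) above the reactant at its lowest located minimum at ωB97M-V/def2-TZVP//B3LYP-D3(BJ)/def2-SVP in the gas phase. Treating the low modes differently yields a 12.9 kcal/mol barrier in free energy (low modes after Grimme, 1 atm) above the reactant at its lowest located minimum at ωB97M-V/def2-TZVP//B3LYP-D3(BJ)/def2-SVP in the gas phase. The last variant is a 12.9 kcal/mol barrier in free energy (low modes after Grimme, 1 M) above the reactant at its lowest located minimum at ωB97M-V/def2-TZVP//B3LYP-D3(BJ)/def2-SVP in the gas phase.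

The starting point of the count is a choice as well. Counted from the path's own end, the saddle point has a 12.9 kcal/mol barrier in electronic energy above the minimum at the reactant end of the path at ωB97M-V/def2-TZVP//B3LYP-D3(BJ)/def2-SVP in the gas phase.

Now to where the step leads. This step has a reaction energy of 1.9 kcal/mol in electronic energy between the minima at the two ends of the path at ωB97M-V/def2-TZVP//B3LYP-D3(BJ)/def2-SVP in the gas phase. The same step shows a reaction energy of 1.9 kcal/mol in electronic energy between the separate, relaxed molecules of the two sides at ωB97M-V/def2-TZVP//B3LYP-D3(BJ)/def2-SVP in the gas phase. The calculation also yields a reaction energy of 3.3 kcal/mol in electronic energy between the minima at the two ends of the path at B3LYP-D3(BJ)/def2-SVP in the gas phase. The blind forecast of 2.0 kcal/mol for the reaction energy in electronic energy between the separate, relaxed molecules of the two sides at ωB97M-V/def2-TZVP//B3LYP-D3(BJ)/def2-SVP in the gas phase lies 0.1 kcal/mol over the calculated value and counts as a hit.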